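The groups around the reacting atoms can be read straight off the drawing: `COC(=O)c1cc[c:1]([O:4]/[C:7](C)=[N:9]/C)cc1>>COC(=O)c1cc[c:1]([N:9](C)[C:7](C)=[O:4])cc1`. As drawn, from left to right, this step is a Chapman rearrangement.

The starting material, `COC(=O)c1cc[c:1]([O:4]/[C:7](C)=[N:9]/C)cc1`, is an aryl imidate. Its benzene ring carries two substituents, para to each other: a methyl ester group on one carbon and the oxygen O4 on the other, which is C1. The ester group takes no part in the bond changes; it simply sits on the ring carbon para to C1. The two ring neighbours of C1 are plain ring carbons, each with one hydrogen. O4 has two single bonds, one to C1 and one to C7, and it links the ring to the imidate carbon. C7 bears a methyl group and is joined to N9 by a double bond. N9 bears a methyl group of its own and carries no hydrogen. As drawn, N9 is not bonded to the ring: the chain from C1 to N9 runs through O4 and C7, three bonds in all. No atom in the drawing has a formal charge.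

Four atoms react: C1, O4, C7 and N9. The benzene ring, the ester group and both methyl groups appear on both sides of the arrow with their bonds unchanged. C1-N9 forms and C1-O4 breaks. O4-C7 rises to a double bond, and C7-N9 drops to a single bond. The product, `COC(=O)c1cc[c:1]([N:9](C)[C:7](C)=[O:4])cc1`, is an isomer of the starting material and a tertiary amide: N9 now bears three carbons, namely C1, C7 and its methyl carbon, and O4 is the carbonyl oxygen on C7.

B3LYP-D3(BJ)/def2-SVP, gas phase, for energies, geometries and harmonic frequencies alike; in this class one molecule passes through the saddle point, and both barriers count from the reactant at its lowest located minimum. Added here is the change in zero-point energy, the energy that a molecule's vibrations keep even at absolute zero. The barrier goes from 37.4 kcal/mol in electronic energy to 36.0 kcal/mol with zero-point energy: by -1.4 kcal/mol. Over 127 counted reactions of the class: a median of -1.7 kcal/mol, -1.9 kcal/mol to -1.4 kcal/mol for four in five. For a further reaction of the class: its electronic barrier less 1.7 kcal/mol, margin 0.3 kcal/mol: enough in at least four of five counted reactions. For this reaction the median correction gives 35.7 kcal/mol, the computed barrier 36.0 kcal/mol: a gap of 0.3 kcal/mol, inside the margin.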